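What has to happen, bond by bond, in `CC/[N:2]=[C:5](\C)[N:7](C)[C:6](=O)c1ccoc1>>CC[N:2](/[C:5](C)=[N:7]/C)[C:6](=O)c1ccoc1`?

Start with the bond to be made and the bond to be broken: C6-N2 forms, and C6-N7 breaks. The step drawn here, read from left to right, is a 1,3-shift of an acyl group between the two nitrogens of an amidine.

Let us take the reactant atom by atom, because everything in this step happens at four of its atoms. N2 carries an ethyl group and is joined to C5 by a double bond, which gives it two neighbours. C5 is the amidine carbon: besides N2, it bears a methyl group and a single bond to N7. N7 is the second nitrogen of the amidine. It has three neighbours, all joined by single bonds: C5, a methyl group and C6. C6 is the carbonyl carbon of the acyl group. It has a double bond to its oxygen and a single bond to a furan ring, a five-membered ring of four carbons and one oxygen, attached through a ring carbon that has no bond to the ring oxygen.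

Neither nitrogen carries a hydrogen, and the structure as drawn holds no formal charge. Both sides of the arrow contain the same atoms, so one molecule gives one isomer.

Now the amidine itself. Two of its bonds change order as drawn: N7-C5 rises to a double bond, and C5-N2 drops to a single bond. The carbonyl oxygen, the furan ring, the ethyl group and both methyl groups keep their connections.

What is new in the product is the bond from N2 to the acyl carbon and the double bond between C5 and N7. N2 now bears the ethyl group, C5 and C6, while N7 bears its methyl group and C5.

B3LYP-D3(BJ)/def2-SVP for energies, geometries and harmonic frequencies alike, an ideal gas at 298.15 K and 1 atm; in this class one molecule passes through the saddle point, and barriers count from the reactant at its lowest located minimum. From electronic to Gibbs free energy a barrier adds three changes: zero-point energy, thermal enthalpy, and entropy times minus the temperature. This reaction's barrier: 29.3 kcal/mol in electronic energy, 27.1 kcal/mol in free energy; the correction is -2.2 kcal/mol. The entropy term alone comes to -0.7 kcal/mol: a single molecule keeps its translation and nearly all its rotation on the way to the saddle point. Over 59 counted reactions of the class: a median of -1.3 kcal/mol, -2.1 kcal/mol to -0.5 kcal/mol for four in five; here it lies under that range. For a further reaction of the class: its electronic barrier less 1.3 kcal/mol, margin 0.8 kcal/mol: enough in at least four of five counted reactions. What the median correction gives here, 28.0 kcal/mol, misses the computed 27.1 kcal/mol by 0.9 kcal/mol: outside the margin.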